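Start with what hangs on the reacting atoms. In `CC/[CH:8]=[CH:3]/[CH:6]=[CH2:9].FC[CH:5]=[O:7]>>CC[C@H:8]1[CH:3]=[CH:6][CH2:9][C@@H:5](CF)[O:7]1`, an ethyl group sits on C8 at one end of the diene, C9 at the other end is a bare methylene, and a fluoromethyl group sits on the carbonyl carbon C5 beside O7. The step drawn here, read from left to right, is a hetero-Diels-Alder reaction of a diene with a heterodienophile. C9-C5 and C8-O7 form, closing a six-membered ring in the product. C6-C3 rises to a double bond, while C9-C6, C3-C8 and C5-O7 each drop to a single bond.

The forecaster reasoned that oxygen overlaps poorly with the diene ends and that the carbon-oxygen double bond is strong. It expected a barrier higher than for the all-carbon version. The forecaster thought the fluoromethyl group would help by making C5 more electrophilic. It thought the ethyl group would help slightly as a weak donor, but the same group should also get in oxygen's way at C8. For the energy of the whole step, the forecaster reasoned that the product trades one carbon-carbon pi bond and one carbon-oxygen pi bond for two new sigma bonds. It thought the strong carbon-oxygen pi bond would keep the gain smaller than in an all-carbon cycloaddition. It expected a step that releases energy, with a small cost from the ring's substituents.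

What follows is electronic energy at ωB97M-V/def2-TZVP on geometries from B3LYP-D3(BJ)/def2-SVP in the gas phase, with each barrier counted from the separated molecules, wherever nothing else is named. The calculation finds a barrier that comes to 19.0 kcal/mol above the separated molecules, in electronic energy at ωB97M-V/def2-TZVP//B3LYP-D3(BJ)/def2-SVP in the gas phase. On the height of this climb, the blind forecast of 27.0 kcal/mol for the barrier in electronic energy above the separated molecules at ωB97M-V/def2-TZVP//B3LYP-D3(BJ)/def2-SVP in the gas phase was 8.0 kcal/mol too high.

The same saddle point can be quoted in other kinds of energy. Zero-point energy brings a barrier that comes to 21.5 kcal/mol above the separated molecules, in electronic energy with zero-point energy at ωB97M-V/def2-TZVP//B3LYP-D3(BJ)/def2-SVP in the gas phase. Enthalpy comes next, with a barrier that comes to 20.4 kcal/mol above the separated molecules, in enthalpy at ωB97M-V/def2-TZVP//B3LYP-D3(BJ)/def2-SVP in the gas phase. Harmonic free energy then gives a barrier that comes to 34.6 kcal/mol above the separated molecules, in free energy (harmonic, 1 atm) at ωB97M-V/def2-TZVP//B3LYP-D3(BJ)/def2-SVP in the gas phase.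

Grimme's treatment of low modes gives each vibration an entropy between that of a harmonic oscillator and that of a free rotor, closer to the rotor the softer the vibration, while zero-point energy and enthalpy stay harmonic. Under that treatment the climb is a barrier that comes to 35.2 kcal/mol above the separated molecules, in free energy (low modes after Grimme, 1 atm) at ωB97M-V/def2-TZVP//B3LYP-D3(BJ)/def2-SVP in the gas phase. Changing the standard state gives a barrier that comes to 32.7 kcal/mol above the separated molecules, in free energy (harmonic, 1 M) at ωB97M-V/def2-TZVP//B3LYP-D3(BJ)/def2-SVP in the gas phase. The same change with the low modes after Grimme gives a barrier that comes to 33.3 kcal/mol above the separated molecules, in free energy (low modes after Grimme, 1 M) at ωB97M-V/def2-TZVP//B3LYP-D3(BJ)/def2-SVP in the gas phase.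

So far the count has begun at the separated molecules. The other starting point has a barrier that comes to 21.1 kcal/mol above the complex of the two partners, in electronic energy at ωB97M-V/def2-TZVP//B3LYP-D3(BJ)/def2-SVP in the gas phase. From that zero, the free energy shows a barrier that comes to 25.2 kcal/mol above the complex of the two partners, in free energy (low modes after Grimme, 1 M) at ωB97M-V/def2-TZVP//B3LYP-D3(BJ)/def2-SVP in the gas phase. Counted from the complex of the two partners the barrier in electronic energy at B3LYP-D3(BJ)/def2-SVP in the gas phase is 3.5 kcal/mol higher than counted from the separated molecules. Keep basis-set superposition in mind: with a double-zeta basis, partners that sit close use each other's basis functions, so the complex and the saddle point both come out a few kcal/mol too low relative to the separated molecules.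

The step ends in a reaction energy that comes to -31.6 kcal/mol between the separate, relaxed molecules of the two sides, in electronic energy at ωB97M-V/def2-TZVP//B3LYP-D3(BJ)/def2-SVP in the gas phase. The blind forecast of -21.0 kcal/mol for the reaction energy in electronic energy between the separate, relaxed molecules of the two sides at ωB97M-V/def2-TZVP//B3LYP-D3(BJ)/def2-SVP in the gas phase was 10.6 kcal/mol too high. The path has a reaction energy that comes to -25.9 kcal/mol between the minima at the two ends of the path, in electronic energy at ωB97M-V/def2-TZVP//B3LYP-D3(BJ)/def2-SVP in the gas phase. The path also shows a reaction energy that comes to -24.6 kcal/mol between the minima at the two ends of the path, in electronic energy at B3LYP-D3(BJ)/def2-SVP in the gas phase.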